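We write the structures on the board: `COc1ccc([C:7](=O)[O:2][N-:8][C:3](=O)[CH3:6])cc1>>COc1ccc([C:7](=O)[O-:2])cc1.O=[C:3]=[N:8][CH3:6]`. The forecaster thought of a nitrogen that would shed its leaving oxygen and accept a migrating carbon.

The step drawn here, read from left to right, is a Lossen rearrangement of an O-acyl hydroxamate anion to an isocyanate and a carboxylate ion.

Let us read the drawing slowly. The negative charge is drawn on N8. N8 is joined to O2 and to the carbonyl carbon C3, and C3 carries the methyl carbon C6. O2 is joined in turn to C7, the carbonyl carbon on the ring with the methoxy group. From left to right, C6-N8 forms, C6-C3 and N8-O2 break, and C3-N8 rises to a double bond.

The forecaster pictured N8 pushing out the carboxylate while C6 slid across from C3. It reasoned that a carboxylate spreading its charge over two oxygens and the ring should not be too costly to lose, though it was mistaken about the ring, since resonance spreads that charge over the two oxygens only. The forecaster reasoned that a methyl group would have no pi system to help it bridge, and that its migration would be harder than an aryl group's. It judged that the charge on nitrogen and the good leaving group would keep the barrier from going still higher. At the saddle point the forecaster pictured a bridging methyl with C6-N8 only partly made. The forecaster reasoned that N8-O2 would have to stretch a good deal before nitrogen grew electron-poor enough to pull the methyl across. It expected that bond to be clearly stretched beyond its normal length but short of full separation. The forecaster concluded that the transition state would be central, like neither end of the path.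

Now we turn to the calculation, and to the bond that forms. The optimised saddle point has C6-N8 at 2.02 Å at the transition state. The forecast of 2.00 Å for C6-N8 came out 0.02 Å too short, which counts as a hit. The product end of the path brings C6-N8 at 1.43 Å at the product end of the path.

Next we take the bond between nitrogen and oxygen. Here we read N8-O2 at 1.45 Å at the reactant end of the path and then N8-O2 at 2.20 Å at the transition state. The forecast of 1.80 Å for N8-O2 came out 0.40 Å too short.

The remaining bond on our list goes from C6-C3 at 1.52 Å at the reactant end of the path to C6-C3 at 1.72 Å at the transition state.

Lengths alone leave us wanting a common measure: bond orders are Wiberg bond orders in the IAO basis and charges are IAO charges, at B3LYP-D3(BJ)/ma-def2-SVP (with p functions on hydrogen). At the saddle point we write down a bond order of 0.34 for C6-N8 at the transition state, a bond order of 0.58 for C6-C3 and a bond order of 0.22 for N8-O2. C6-N8 stands at 33% of its change in bond order, C6-C3 stands at 42% of its change in bond order, and N8-O2 stands at 76% of its change in bond order. The three forming and breaking bonds have made 50% of their change in bond order on average, and the blind forecast that the transition state would be central holds: the saddle point is central. N8-O2 is further along than C6-N8 at the transition state, and at the transition state, C6-C3 is less advanced than N8-O2. The path runs in one stage. Along the path C6-N8 lags behind N8-O2, and along the path N8-O2 changes before C6-C3.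

C3-N8 and C7-O2 also belong on the board, with a bond order of 1.73 for C3-N8 at the transition state and a bond order of 1.39 for C7-O2.

What about the motion across the saddle? The calculation reports a single imaginary frequency of 553i cm-1. N8-O2 makes up 45% of the stretching of the three forming and breaking bonds in the imaginary mode, while C6-N8 makes up 30% of the stretching of the three forming and breaking bonds in the imaginary mode.

For the charge on the departing oxygen we note -0.28 e on O2 at the reactant end of the path and -0.59 e on O2 at the transition state.

That leaves the energies, and we fix our convention: barriers are counted from the reactant at its lowest located minimum; unless something else is named they are given in electronic energy, in a conductor-like polarizable continuum model of water, at B3LYP-D3(BJ)/def2-TZVP//B3LYP-D3(BJ)/ma-def2-SVP (with p functions on hydrogen); the geometries were optimised in that medium too. For the step from end to end we write a reaction energy in electronic energy between the separate, relaxed molecules of the two sides at B3LYP-D3(BJ)/def2-TZVP//B3LYP-D3(BJ)/ma-def2-SVP (with p functions on hydrogen) in a conductor-like polarizable continuum model of water that comes to -29.3 kcal/mol. The climb itself comes out in the calculation as a barrier of 25.3 kcal/mol in electronic energy above the reactant at its lowest located minimum at B3LYP-D3(BJ)/def2-TZVP//B3LYP-D3(BJ)/ma-def2-SVP (with p functions on hydrogen) in a conductor-like polarizable continuum model of water. The blind forecast of 25.0 kcal/mol for the barrier in electronic energy above the reactant at its lowest located minimum at B3LYP-D3(BJ)/def2-TZVP//B3LYP-D3(BJ)/ma-def2-SVP (with p functions on hydrogen) in a conductor-like polarizable continuum model of water came out 0.3 kcal/mol too low, which counts as a hit.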